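The forecaster could see the structures, the bonds that change, the level and the medium, and it could see no energy, length or charge of the calculation. The reaction as drawn is `C/[N+:8]([CH2-:9])=[CH:6]\[c:5]1ccc([N+](=O)[O-])cc1.C[C:1]#[CH:3]>>C[N:8]1[CH2:9][CH:3]=[C:1](C)[C@H:6]1[c:5]1ccc([N+](=O)[O-])cc1`. As drawn, from left to right, this step is a 1,3-dipolar cycloaddition of an azomethine ylide to an alkyne. Partner A is `[CH2-:9]/[N+:8](C)=[CH:6]/[c:5]1ccc([N+](=O)[O-])cc1`, which bears C5, C6, N8 and C9, and partner B is `[CH:3]#[C:1]C`, which bears C1 and C3.

The drawing can be read atom by atom. In partner A, N8 bears a methyl group and links C9 to C6. C6 carries the nitrophenyl ring through C5, and C9 is a bare methylene end. In partner B, a triple bond joins C1 and C3. C1 carries the methyl group, and C3 is the terminal carbon. Two bonds form, C6-C1 and C9-C3. The drawn product is a five-membered ring with one nitrogen.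

The forecaster reasoned that the nitrophenyl group would pull electron density away from C6. C6 should then be the less nucleophilic end of the ylide. The forecaster expected C9 to carry the concentrated charge and to meet the unsubstituted carbon C3. It expected C6 to face the methyl-bearing carbon C1. The forecaster concluded that C9-C3 would be the shorter of the two forming bonds at the transition state and that C6-C1 would stay the longer. For the barrier, the forecaster argued that propyne would be an unactivated partner with no acceptor on it. It reasoned that the nitroaryl group would also lower the donor orbital of the ylide. Both effects should raise the barrier, and ring closure was thought to cost further entropy. The forecaster inferred a value for the barrier above the complex from these arguments. The forecaster pictured both forming bonds still long and the alkyne only slightly bent, and it concluded that the saddle point would be early.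

The calculation now takes over, and one convention applies to its energies: unless the sentence names something else, read every energy as free energy (low modes after Grimme, 1 M) at ωB97M-V/def2-TZVP on geometries from B3LYP-D3(BJ)/def2-SVP in the gas phase and every barrier as measured from the complex of the two partners. The path has a single stage, and its transition state has a single imaginary frequency of 359i cm-1. For the climb to that structure the calculation gives a 9.7 kcal/mol barrier above the complex of the two partners, in free energy (low modes after Grimme, 1 M) at ωB97M-V/def2-TZVP//B3LYP-D3(BJ)/def2-SVP in the gas phase. The blind forecast of 22.0 kcal/mol for the barrier in free energy (low modes after Grimme, 1 M) above the complex of the two partners at ωB97M-V/def2-TZVP//B3LYP-D3(BJ)/def2-SVP in the gas phase turned out 12.3 kcal/mol too high. For the whole step the computed figure is a reaction energy of -73.0 kcal/mol between the minima at the two ends of the path, in free energy (low modes after Grimme, 1 M) at ωB97M-V/def2-TZVP//B3LYP-D3(BJ)/def2-SVP in the gas phase.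

What does the transition state cost each partner? The electronic distortion energy of partner B at B3LYP-D3(BJ)/def2-SVP in the gas phase, 7.4 kcal/mol, is larger than that of partner A, 6.3 kcal/mol. The calculation finds an electronic interaction energy of -14.1 kcal/mol between the two distorted partners at the transition state at B3LYP-D3(BJ)/def2-SVP in the gas phase. Among the frontier orbitals, the gap from the HOMO of partner B to the LUMO of partner A at B3LYP-D3(BJ)/def2-SVP, 5.0 eV, is smaller than the gap from the HOMO of partner A to the LUMO of partner B at B3LYP-D3(BJ)/def2-SVP, 6.3 eV.

The geometry of the two forming bonds comes next. The optimised structure has C9-C3 measuring 2.29 Å at the transition state. The forecast of 2.20 Å for C9-C3 turned out 0.09 Å too short, which counts as a hit. The second forming bond appears with C6-C1 measuring 2.59 Å. The forecast of 2.50 Å for C6-C1 turned out 0.09 Å too short, which counts as a hit. The path ends with C6-C1 measuring 1.52 Å at the product end of the path and C9-C3 measuring 1.50 Å. Motion along the reaction coordinate has its own measure: C9-C3 makes up 71% of the stretching of the two forming bonds in the imaginary mode.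

How far have the bonds come at the saddle point? Here a definition is needed: the charges are IAO charges and the bond orders are of Wiberg's kind, in the IAO basis, at B3LYP-D3(BJ)/def2-SVP. The computed structure has a C9-C3 bond order of 0.28 at the transition state and a C6-C1 bond order of 0.17. Around the new ring and at its aryl link, the same structure has a C1-C3 bond order of 2.59, a C6-C5 bond order of 1.22 and a C9-N8 bond order of 1.34. C6-C1 stands at 17% of its change in bond order, and C9-C3 stands at 27% of its change in bond order. On average the two forming bonds stand at 22% of their change in bond order, and the structure has a synchronicity of 0.78 at the transition state. The blind forecast that the transition state would be early holds: the saddle point is early.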